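The bonds to be made and broken can be read from the labels of `O=C1CC[N+:9](=[CH2:2])[N-:6]1.NC(=O)[CH:5]=[CH2:1]>>NC(=O)[C@H:5]1[CH2:2][N:9]2CCC(=O)[N:6]2[CH2:1]1`. Two new bonds form, C2-C5 and N6-C1. C2-N9 drops to a single bond, and C5-C1 drops to a single bond.

The five-membered ring of `[CH2:2]=[N+:9]1CCC(=O)[N-:6]1` carries C2 as a methylene end on N9, which bears the formal positive charge, and N6 bears the formal negative charge. The alkene `[CH2:1]=[CH:5]C(N)=O` offers C5, which carries the carbamoyl group, and C1, its methylene end. The new bonds join C2, C5, C1, N6 and N9 in a five-membered ring, and the product is bicyclic.

The step drawn here, read from left to right, is a 1,3-dipolar cycloaddition of an azomethine imine to an alkene.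

The saddle point and the minima on both sides were optimised at B3LYP-D3(BJ)/def2-SVP, and the transition state found there is exo, with the carbonyl of the carbamoyl group s-trans to the reacting C5-C1 double bond. Every other level discussed here is a single point on those geometries. What, then, does each level give for this one saddle point, and how far apart do the numbers lie?

Unless something else is named, barriers are counted from the separated molecules and given in electronic energy, in the gas phase, at B3LYP-D3(BJ)/def2-SVP. The step starts from a barrier of 2.5 kcal/mol at B3LYP-D3(BJ)/def2-SVP in the gas phase, in electronic energy, above the separated molecules. Taking the single points in turn, the calculation yields a barrier of 11.4 kcal/mol at B3LYP/def2-SVP//B3LYP-D3(BJ)/def2-SVP in the gas phase, in electronic energy, above the separated molecules. Next comes a barrier of 4.4 kcal/mol at M06-2X/6-311+G(d,p)//B3LYP-D3(BJ)/def2-SVP in the gas phase, in electronic energy, above the separated molecules. The remaining level gives a barrier of 4.0 kcal/mol at ωB97X-D/def2-SVP//B3LYP-D3(BJ)/def2-SVP in the gas phase, in electronic energy, above the separated molecules.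

Now the two ends of the path, in the same order of levels. The optimised structures have a -41.4 kcal/mol reaction energy at B3LYP-D3(BJ)/def2-SVP in the gas phase, in electronic energy, between the separate, relaxed molecules of the two sides. The single points then give a -34.3 kcal/mol reaction energy at B3LYP/def2-SVP//B3LYP-D3(BJ)/def2-SVP in the gas phase, in electronic energy, between the separate, relaxed molecules of the two sides. Next stands a -43.5 kcal/mol reaction energy at M06-2X/6-311+G(d,p)//B3LYP-D3(BJ)/def2-SVP in the gas phase, in electronic energy, between the separate, relaxed molecules of the two sides. The remaining entry is a -50.3 kcal/mol reaction energy at ωB97X-D/def2-SVP//B3LYP-D3(BJ)/def2-SVP in the gas phase, in electronic energy, between the separate, relaxed molecules of the two sides.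

What remains is the size of each shift in the barrier, counted from the level of the geometry.

Taking the levels in the order used so far, from B3LYP-D3(BJ)/def2-SVP to B3LYP/def2-SVP//B3LYP-D3(BJ)/def2-SVP the barrier, counted from the separated molecules, rises by 8.9 kcal/mol; both barriers are in electronic energy in the gas phase. Next, from B3LYP-D3(BJ)/def2-SVP to M06-2X/6-311+G(d,p)//B3LYP-D3(BJ)/def2-SVP the barrier, counted from the separated molecules, rises by 1.9 kcal/mol; both barriers are in electronic energy in the gas phase. Finally, from B3LYP-D3(BJ)/def2-SVP to ωB97X-D/def2-SVP//B3LYP-D3(BJ)/def2-SVP the barrier, counted from the separated molecules, rises by 1.5 kcal/mol; both barriers are in electronic energy in the gas phase.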